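A: What stands on each side of this step, and which bonds differ between the two?

B: Read the groups off the drawing: `CC[S:4][O:6][CH2:9][C:8]#[C:3]C1OCCO1>>CC[S@@:4](=[O:6])[C:3](C1OCCO1)=[C:8]=[CH2:9]`. As drawn, from left to right, this step is a [2,3]-sigmatropic rearrangement of a propargylic sulfenate to an allenyl sulfoxide. On the left, S4 carries an ethyl group and a single bond to O6. O6 is bonded to the methylene carbon C9, and C9 stands on the alkyne carbon C8. The other alkyne carbon, C3, bears a dioxolane ring, attached through the ring carbon that lies between the two ring oxygens. The right side is an allene, running from C3 through C8 to C9, with C9 as its terminal methylene. C3 is the substituted end of that allene, bearing both the dioxolane ring and the sulfur. S4 there bears the ethyl group, O6 and C3, and it is drawn as a stereocentre with a defined configuration. O6 is bonded to S4 alone. New on the product side is C3-S4; gone is C9-O6. C8-C9 rises to a double bond, and O6-S4 rises to a double bond. C3-C8 is drawn triple on the left and double on the right.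

All energies are electronic energies in the gas phase; the two levels differ in how the energy is computed, not in the structures: the geometries are those of B3LYP-D3(BJ)/def2-SVP; by reaction energy is meant the difference between the reactant and the product, each at its lowest located minimum. This step's reaction energy reads 1.8 kcal/mol at B3LYP-D3(BJ)/def2-SVP and -10.5 kcal/mol at B3LYP-D3(BJ)/def2-TZVP: the reaction energy shifts by -12.3 kcal/mol; the reaction energy's sign turns between the two levels. Over 138 counted steps of this class, the shift has a median of -11.8 kcal/mol, eight of ten from -13.0 kcal/mol to -11.2 kcal/mol; this step, not one of those counted, lies inside that span. For a further step of this class, the reaction energy at B3LYP-D3(BJ)/def2-TZVP is estimated as the one at B3LYP-D3(BJ)/def2-SVP less 11.8 kcal/mol, usually to within 1.2 kcal/mol (how far that span reaches from its median); what the margin covers is the shift's spread among the counted steps, not the error of either level. On this step: 1.8 kcal/mol less 11.8 kcal/mol gives -10.0 kcal/mol, against -10.5 kcal/mol at B3LYP-D3(BJ)/def2-TZVP; the difference, 0.5 kcal/mol, is inside the margin; the rule aside, 12.3 kcal/mol separates the value at B3LYP-D3(BJ)/def2-SVP from the value at B3LYP-D3(BJ)/def2-TZVP.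

How often such an estimate holds was counted on some computed cases of the class; for further cases it may hold less often.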